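`COC(=O)[C:2]1=[C:6](OC)[N:7](C)[C:4](=[O:3])[C:9]1=[O:1]>>COC(=O)[C:2](/[C:6](OC)=[N:7]/C)=[C:9]=[O:1].[C-:4]#[O+:3]`

`COC(=O)[C:2]1=[C:6](c2ccccc2F)[N:7](C)[C:4](=[O:3])[C:9]1=[O:1]>>COC(=O)[C:2](/[C:6](c1ccccc1F)=[N:7]/C)=[C:9]=[O:1].[C-:4]#[O+:3]`

The two reactions shown share their class: either one, taken from left to right as drawn, is a loss of carbon monoxide from a pyrrole-2,3-dione to an imidoylketene.

The same job is done in both reactions. On the left stands one molecule, a five-membered ring with two neighbouring carbonyl groups; on the right stand two molecules, an open-chain imidoylketene and carbon monoxide. For the methoxy member and the 2-fluorophenyl member alike, the ring runs N7, C4, C9, C2, C6 and back to N7, with O3 on C4 and O1 on C9.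

Two ring bonds are gone on the right-hand side: N7-C4 breaks and C4-C9 breaks. That opens the ring and leaves C4 and O3 as a separate molecule, with C4-O3 drawn as a triple bond. No new pair of atoms is joined. In the open chain, N7-C6 rises to a double bond, which makes the imine, and C9-C2 rises to a double bond, which makes the ketene. C2-C6, the double bond of the ring, drops to a single bond.

The one group changed is the one on C6: a methoxy group, joined through its oxygen, in the methoxy member, and a 2-fluorophenyl group, joined through a ring carbon, in the 2-fluorophenyl member. It sits on C6 on both sides of each reaction. C6 is itself an atom whose bonds change, and it stands next to N7 and C2. The fluorine of the 2-fluorophenyl member stands further off, on the aryl carbon next to the one attached to C6.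

A reaction energy is, for both members, the difference between the separate, relaxed molecules of the two sides, left-hand side subtracted from right-hand side; a difference of 1.0 kcal/mol or less is too close to call; above that, the lower reaction energy is the more negative or less positive one; the structures of reactants and products were optimised once, at B3LYP-D3(BJ)/def2-SVP, and both levels use them; the four reaction energies are electronic energies, computed for the gas phase.

At B3LYP-D3(BJ)/def2-SVP, 41.4 kcal/mol is computed as the reaction energy of the methoxy member, 39.1 kcal/mol as that of the 2-fluorophenyl member; the difference comes to 2.3 kcal/mol, and the lower value belongs to the 2-fluorophenyl member.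

At ωB97M-V/def2-TZVP the reaction energy of the methoxy member is 30.4 kcal/mol and that of the 2-fluorophenyl member 28.4 kcal/mol: the 2-fluorophenyl member is lower in reaction energy by 2.0 kcal/mol.

On paper, the 2-fluorophenyl member's reaction forwards and the methoxy member's backwards add up to an exchange, whose energy is the 2-fluorophenyl member's reaction energy less the methoxy member's.

As the level changes, the methoxy member's reaction energy shifts by -11.0 kcal/mol, the 2-fluorophenyl member's by -10.7 kcal/mol; that takes the difference from -2.3 kcal/mol to -2.0 kcal/mol: a change of 0.3 kcal/mol.

From 139 reactions of this class 202 pairs were formed and counted: a reaction energy shifts by 10.6 kcal/mol in the median, a difference by 0.4 kcal/mol (sizes only); eight in ten differences change by 0.9 kcal/mol at most; of 150 pairs with a lower member at B3LYP-D3(BJ)/def2-SVP, that member is still the lower at ωB97M-V/def2-TZVP in 135, the other one in none, and the call is too close in 15; this pair is part of that count.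

If the pair is a new one of this class, the difference at B3LYP-D3(BJ)/def2-SVP is kept as the estimate at ωB97M-V/def2-TZVP, with 0.9 kcal/mol either way covering eight cases out of ten; the lower member stays the lower in 135 of 150 pairs that can be ranked; for a single reaction energy the median shift is 10.6 kcal/mol, two times the difference's 0.4 kcal/mol or more; agreement between the two settings is counted; the accuracy of either level is a separate matter.

This pair: a change of 0.3 kcal/mol in the difference, within the 0.9 kcal/mol that covers eight pairs in ten; the 2-fluorophenyl member stays the lower member, at B3LYP-D3(BJ)/def2-SVP and at ωB97M-V/def2-TZVP.

How often such an estimate holds was counted on some computed cases of the class; for further cases it may hold less often.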